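Take a look at what sits on the reacting atoms in this reaction: `CC(C)[S@@:5]([CH2:7][CH:4]=[CH2:1])=[O:6]>>CC(C)[S:5][O:6][CH2:1][CH:4]=[CH2:7]`. As drawn, from left to right, this step is a [2,3]-sigmatropic rearrangement of an allylic sulfoxide or selenoxide (the Mislow-Evans type). What does S5 carry in the reactant? Three groups: an isopropyl group, O6, drawn with a double bond, and the allyl chain, attached through its methylene carbon C7. The isopropyl group carries no label, and it stays on S5 from left to right. Now walk along the chain from the sulfur: C7 bears two hydrogens, C4 bears one, and C1 is the methylene end, joined to C4 by the double bond. S5 is also drawn with a defined configuration, and it is the one stereocentre of the reactant.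

Which bonds have to change? Oxygen O6 and carbon C1 start out unconnected, and C1-O6 is the new bond. C7-S5 breaks, so the chain leaves sulfur at one end and is attached through oxygen at the other. Three further bonds change their order: C4-C7 rises to a double bond, C1-C4 drops to a single bond, and S5-O6 drops to a single bond. What about the hydrogens? None of them moves: C1 and C7 each keep two, and C4 keeps one. At the saddle point, the reacting atoms S5, O6, C1, C4 and C7 form a ring of five atoms. What do you have on the right? A sulfenate ester, in which S5 bears just the isopropyl group and O6, and C7 is the new methylene end. The product as drawn has no stereocentre at S5.

On geometries from B3LYP-D3(BJ)/def2-SVP throughout: electronic energies in the gas phase, with barriers from the reactant at its lowest located minimum. Between B3LYP-D3(BJ)/def2-SVP and ωB97M-V/def2-TZVP this step's barrier moves by +12.6 kcal/mol: from 14.8 kcal/mol to 27.4 kcal/mol. Among the 99 steps of its class computed alike the median move is +12.1 kcal/mol; between +7.3 kcal/mol and +13.6 kcal/mol lie eight of ten: this step lies inside that span. What to allow for on a next step of this class computed alike: 4.8 kcal/mol around the barrier at B3LYP-D3(BJ)/def2-SVP with the class's median added, as in eight of ten or more of these steps. For this step the sum is 26.9 kcal/mol and the barrier at ωB97M-V/def2-TZVP 27.4 kcal/mol: 0.5 kcal/mol apart, within the allowance; without the median added the miss is 12.6 kcal/mol; this step is one of the 99 steps counted.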